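`[cH:4]1[cH:10][n:1][n:3][cH:5][n:6]1.[CH2:2]=[CH2:7]>>[CH:4]1=[N:6][C@@H:5]2[N:3]=[N:1][C@H:10]1[CH2:2][CH2:7]2`

`[cH:4]1[cH:10][n:1][n:3][cH:5][n:6]1.COC(=O)O[CH:7]=[CH2:2]>>COC(=O)O[C@H:7]1[C@@H:5]2[N:3]=[N:1][C@@H:10]([CH:4]=[N:6]2)[CH2:2]1`

Each of the two reactions drawn here, read from left to right, is a Diels-Alder reaction of an azine with an alkene or allene.

One thing separates the two drawings: the alkene carbon C7 carries a hydrogen atom in the hydrogen member and a methoxycarbonyloxy group in the methoxycarbonyloxy member. That group is tied to C7 through an oxygen, which leads on to a carbonyl carbon and then a methoxy group. C7 itself gains a bond in the reaction, and this puts the change directly on a reacting atom. The azine is the same in both members: a six-membered ring running C4, C10, N1, N3, C5, N6, with three carbons and three nitrogens. The alkene is ethene in the hydrogen member, and C2 is a plain methylene end in both members. Two bonds form, C10-C2 and C5-C7, and the alkene spans the ring between C10 and C5. No bond is drawn as breaking outright. C2-C7 drops to a single bond, and so do C10-N1, N3-C5, C4-C10 and C5-N6. N1-N3 and C4-N6 each rise to a double bond. Each product is a bicycle with C5 and C10 as bridgeheads, joined by three bridges of two atoms each: N1-N3, C4-N6 and C2-C7. In the methoxycarbonyloxy member's product, the group stays on C7.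

The zero of both barriers is the separated molecules; the energies at both levels rest on the geometries optimised at B3LYP-D3(BJ)/def2-SVP; two barriers that lie 1.0 kcal/mol or less apart count as too close to call; the kind of energy and the medium stay the same throughout: electronic energy, in the gas phase.

The barriers at M06-2X/def2-TZVP are 17.2 kcal/mol for the hydrogen member and 20.4 kcal/mol for the methoxycarbonyloxy member, a gap of 3.2 kcal/mol with the hydrogen member as the lower.

At ωB97M-V/def2-TZVP, the hydrogen member has a barrier of 18.3 kcal/mol and the methoxycarbonyloxy member one of 20.8 kcal/mol; between the two lies a gap of 2.5 kcal/mol, the hydrogen member being the lower.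

With the change of level the hydrogen member's barrier moves by +1.1 kcal/mol and the methoxycarbonyloxy member's by +0.4 kcal/mol; the gap between the two, counted as the methoxycarbonyloxy member's barrier less the hydrogen member's, changes from +3.2 kcal/mol to +2.5 kcal/mol, by 0.7 kcal/mol.

With 319 pairs of 277 reactions of this class counted, by size, the median move is 0.4 kcal/mol for a barrier and 0.2 kcal/mol for a gap, and eight gaps of ten move by 0.5 kcal/mol or less; 208 of the pairs have a gap that is called at M06-2X/def2-TZVP: at ωB97M-V/def2-TZVP the order is kept in 192 of these, turned round in none and too close to call in 16; the class's count takes in this pair too.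

When a further pair of the class is taken up, the gap at M06-2X/def2-TZVP stands for the gap at ωB97M-V/def2-TZVP, give or take 0.5 kcal/mol in eight cases of ten; a single barrier is another matter: its median move, 0.4 kcal/mol, is at least twice the gap's, 0.2 kcal/mol; none of these numbers says how accurate either level is.

The gap of this pair moves by 0.7 kcal/mol, which lies beyond the 0.5 kcal/mol that covers eight cases of ten; the order of the two holds, with the hydrogen member the lower at M06-2X/def2-TZVP as at ωB97M-V/def2-TZVP.

How often such an estimate holds was counted on some computed cases of the class; for further cases it may hold less often.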